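How high is the barrier of this step, and how can one saddle point carry several barrier numbers?

Let us start with the drawing: `c1cc(-c2c[c:4]([O:2][CH2:6][CH:10]=[CH2:8])[cH:3][cH:9][cH:7]2)ccn1>>C1=C(c2ccncc2)[CH:7]=[CH:9][C@@H:3]([CH2:8][CH:10]=[CH2:6])[C:4]1=[O:2]`. On the left, O2 sits on the ring carbon C4 and carries the allyl chain, which runs through C6 and C10 to the methylene end C8. Next to C4 stands C3, which bears a hydrogen. A pyridyl group hangs on the ring carbon joined to C7, one ring carbon removed from C4. On the right, C3 bears the allyl chain through C8, and C4 is a carbonyl carbon. So C3-C8 forms and O2-C6 breaks. C4-O2 and C6-C10 rise to double bonds, and C10-C8 drops to a single bond.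

The step drawn here, read from left to right, is a Claisen-type [3,3]-sigmatropic rearrangement of an allyl vinyl or allyl aryl ether, sulfide or amine.

At the saddle point six of the labelled atoms form a ring, in the chair shape.

From these structures one would expect an uphill step. The forecaster reasoned that the benzene ring would give up its stabilisation. It expected a carbonyl bond and a carbon-carbon single bond to give something back. It also thought that the pyridyl group would lend the dienone a little extra stabilisation through extended conjugation. For the barrier, the ring's stabilisation should be largely disrupted at the transition state. It expected the carbon-oxygen bond to be largely broken there. It also expected only a mild electronic effect from the pyridyl group.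

Now we need a convention: the level is ωB97M-V/def2-TZVP//B3LYP-D3(BJ)/def2-SVP in the gas phase, the energies are given in electronic energy and a barrier is counted from the reactant at its lowest located minimum, unless something else is named. The calculation finds a barrier of 40.5 kcal/mol at ωB97M-V/def2-TZVP//B3LYP-D3(BJ)/def2-SVP in the gas phase, in electronic energy, above the reactant at its lowest located minimum.

The blind forecast of 33.0 kcal/mol for the barrier in electronic energy above the reactant at its lowest located minimum at ωB97M-V/def2-TZVP//B3LYP-D3(BJ)/def2-SVP in the gas phase was 7.5 kcal/mol too low.

Where does the count start? A second starting point gives a barrier of 40.1 kcal/mol at ωB97M-V/def2-TZVP//B3LYP-D3(BJ)/def2-SVP in the gas phase, in electronic energy, above the minimum at the reactant end of the path. One saddle point now has two numbers, and each is correct for its own zero.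

Next, keep the geometries and change the level. With the saddle point and the minima on both sides kept as optimised at B3LYP-D3(BJ)/def2-SVP, the barrier in electronic energy above the reactant at its lowest located minimum in the gas phase comes to 34.7 kcal/mol at B3LYP-D3(BJ)/def2-SVP, 42.0 kcal/mol at M06-2X/6-31G(d), 35.9 kcal/mol at PBE0-D3(BJ)/def2-TZVP, 42.5 kcal/mol at ωB97X-D/def2-SVP and 40.5 kcal/mol at ωB97M-V/def2-TZVP.

Take the shifts one at a time. Going from B3LYP-D3(BJ)/def2-SVP to PBE0-D3(BJ)/def2-TZVP//B3LYP-D3(BJ)/def2-SVP, in electronic energy in the gas phase, raises the barrier, counted from the reactant at its lowest located minimum, by 1.2 kcal/mol. Going from B3LYP-D3(BJ)/def2-SVP to M06-2X/6-31G(d)//B3LYP-D3(BJ)/def2-SVP, in electronic energy in the gas phase, raises the barrier, counted from the reactant at its lowest located minimum, by 7.3 kcal/mol. Going from B3LYP-D3(BJ)/def2-SVP to ωB97X-D/def2-SVP//B3LYP-D3(BJ)/def2-SVP, in electronic energy in the gas phase, raises the barrier, counted from the reactant at its lowest located minimum, by 7.8 kcal/mol.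

Where does the step lead? The path closes with a reaction energy of 11.1 kcal/mol at ωB97M-V/def2-TZVP//B3LYP-D3(BJ)/def2-SVP in the gas phase, in electronic energy, between the minima at the two ends of the path. The step also has a reaction energy of 12.6 kcal/mol at B3LYP-D3(BJ)/def2-SVP in the gas phase, in electronic energy, between the minima at the two ends of the path. The calculation adds a reaction energy of 9.8 kcal/mol at ωB97M-V/def2-TZVP//B3LYP-D3(BJ)/def2-SVP in the gas phase, in electronic energy, between the reactant and the product, each at its lowest located minimum.

The blind forecast of 11.0 kcal/mol for the reaction energy in electronic energy between the reactant and the product, each at its lowest located minimum at ωB97M-V/def2-TZVP//B3LYP-D3(BJ)/def2-SVP in the gas phase was 1.2 kcal/mol too high, which counts as a hit.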